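What has to change in `C[Si:5](C)(C)[N:8](c1ccc(F)cc1)[CH:4]=[O:1]>>C[Si:5](C)(C)[O:1]/[CH:4]=[N:8]/c1ccc(F)cc1`, and how high is the barrier to it?

Si5-O1 has to form, and Si5-N8 has to break. That is one new bond and one lost bond, both at Si5, so the silicon has four neighbours on either side of the arrow: its three methyl groups stay on it, and its fourth partner changes from nitrogen to oxygen. Two further bonds change their order as drawn. N8-C4 rises to a double bond, and C4-O1 drops to a single bond.

Now count the bonds at each atom, and you will see the drawing balance. On the left, N8 carries three single bonds, to Si5, to C4 and to the aryl ring. On the right, N8 carries a double bond to C4 and a single bond to the ring, which again comes to three. O1 goes the other way: on the left it has a double bond to C4 and nothing else, and on the right it has a single bond to C4 and a single bond to Si5. C4 keeps its hydrogen and has three neighbours on both sides, and its double bond moves from the oxygen side to the nitrogen side. Neither structure as drawn bears a formal charge.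

N8 and O1 are both bonded to C4, and to each other in neither structure, so the silicon passes between two atoms one carbon apart. The aryl ring, six carbons with fluorine para to nitrogen, stands on N8 throughout, and none of its bonds changes. As drawn, then, a formamide with silicon on its nitrogen becomes an imidate with silicon on its oxygen.

The height of the climb is the next question, and for that we turn to the calculation.

Energies are electronic, at B3LYP-D3(BJ)/def2-SVP; the barrier is counted from the minimum at the reactant end of the path; each number in a solvent rests on single points at the gas-phase geometries and is set against the gas phase; 0.5 kcal/mol or less counts as about the same.

For this passage of the silyl group the calculation finds a barrier of 20.3 kcal/mol in the gas phase.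

For acetonitrile, the conductor-like model raises the barrier by 0.9 kcal/mol; SMD raises it by 0.2 kcal/mol: the second counts as about the same as in the gas phase.

For toluene, the conductor-like model raises the barrier by 0.5 kcal/mol; SMD raises it by 0.1 kcal/mol: both count as about the same as in the gas phase.

In the conductor-like model the barrier comes out about the same in acetonitrile and in toluene: 0.4 kcal/mol apart.

Now back to the four atoms at the centre of the change.

By charge is meant the IAO charge.

The labelled atoms are the silicon Si5, the nitrogen N8, the formyl carbon C4 and the oxygen O1 as drawn: at them Si5-O1 forms, Si5-N8 breaks, N8-C4 rises to a double bond and C4-O1 drops to a single bond.

The labelled atoms bear about as much charge, whatever its sign, at the transition state as at the reactant end of the path.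

In every 100 steps computed alike whose labelled atoms bear about as much charge, signs aside, at the transition state, acetonitrile in the conductor-like model lowers the barrier in 46, raises it in 18 and leaves it about the same in 36: this step belongs to the 18 with the higher barrier; in SMD acetonitrile leaves this step's barrier about the same.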